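`CC(C)/[CH:9]=[S+:4]/[O-:2].CC[C:6](C)=[CH2:1]`

C9-C6 and O2-C1 have to form, and C9-S4 and C6-C1 each drop to a single bond: `CC(C)/[CH:9]=[S+:4]/[O-:2].CC[C:6](C)=[CH2:1]>>CC[C@:6]1(C)[C@H:9](C(C)C)[S:4][O:2][CH2:1]1`. The step drawn here, read from left to right, is a 1,3-dipolar cycloaddition of a sulfine (a thiocarbonyl oxide) to an alkene. This sulfine has two forms, and this step starts from the one with the larger group on carbon across from the oxygen; its barrier and reaction energy count from that form alone. The sulfine is a chain of three atoms, C9, S4 and O2. C9 carries one hydrogen and an isopropyl group and stands doubly bonded to S4; S4 bears a formal positive charge, and O2, singly bonded to S4 at the end of the chain, a formal negative charge. In the alkene, C6 bears a methyl group and an ethyl group, and C1 is a methylene end, doubly bonded to C6. The carbon end of the sulfine, C9, joins the substituted alkene carbon, C6, and the oxygen end, O2, joins the methylene end, C1. The transition state is exo, and at that saddle point the reacting atoms form a ring of five atoms. New in the product is an uncharged ring, closed through the new bonds; C6 now bears four carbon neighbours, and C6 and C9 are stereocentres. Measured from the separated molecules, the two barriers share one level, B3LYP-D3(BJ)/def2-SVP, which also gave geometries and harmonic frequencies; each gas counts as ideal, 1 atm, 298.15 K; in this class two molecules meet at the saddle point. The Gibbs free energy of activation is the electronic barrier plus the changes in zero-point energy and thermal enthalpy, plus the entropy term, which is minus the temperature times the change in entropy. This step's barrier goes from 12.5 kcal/mol in electronic energy to 27.6 kcal/mol in free energy: by +15.1 kcal/mol. Two molecules become one unit at the saddle point, so free motion turns into vibration: the entropy term alone comes to +14.3 kcal/mol. In the 491 steps counted for this class the median correction is +14.9 kcal/mol, four in five from +14.0 kcal/mol to +15.8 kcal/mol; this step's correction lies inside that range. For a further step of the class: its electronic barrier plus 14.9 kcal/mol, margin 0.9 kcal/mol: enough in at least four of five counted steps. Tried on this step: 12.5 kcal/mol and 14.9 kcal/mol add up to 27.4 kcal/mol; the calculation gives 27.6 kcal/mol: 0.2 kcal/mol off, inside the margin. The def2-SVP basis is too small for the bonds of oxidised sulfur. This step's electronic barrier is better taken from ωB97M-V/def2-TZVP, which on the same geometries gives 24.1 kcal/mol.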